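At the reactant end of the path stand two molecules. One is `[Cl:1][C:2][Cl:8]`, a single carbon, C2, that carries two chlorines, Cl1 and Cl8, and no other substituent. The other is `[CH:3]#[C:6]COCC`, a chain that ends in a carbon-carbon triple bond: C3 is the terminal carbon and bears a hydrogen, and C6 is its partner in the triple bond and bears the ethoxymethyl group. With the reacting atoms labelled, the whole change reads `[Cl:1][C:2][Cl:8].CCOC[C:6]#[CH:3]>>CCOC[C:6]1=[CH:3][C@@:2]1([Cl:1])[Cl:8]`.

The step drawn here, read from left to right, is an addition of a singlet carbene to an alkyne (a cyclopropene forms).

Setting the two sides of the arrow against each other gives the bonds to watch. Two bonds form, C2-C3 and C2-C6, and both of them end at C2. C3-C6 is a triple bond on the left and a double bond on the right. Cl1 and Cl8 are bonded to C2 on both sides of the arrow, and on the right C2 has four neighbours: Cl1, Cl8, C3 and C6. The ethoxymethyl group sits on C6 on both sides, and the drawn structures show no change within it. The product as drawn holds a three-membered ring.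

Four things are open. Where along the path does the transition state lie? How high is it? What shape does the path have? And what energy separates the two ends of the path?

The atoms to keep in view are C2 and its two new neighbours, with the distance and the bond order of each contact. Throughout, the bond orders are of Wiberg's kind, in the IAO basis and the charges are IAO charges. Energies are given in electronic energy at B3LYP-D3(BJ)/def2-SVP in the gas phase, unless something else is named, and a barrier is counted from the complex of the two partners.

How do C2, C3 and C6 stand at the stop on the way up, and what energy goes with that arrangement? At 25% of the stretch of the path in which the bonds change the electronic energy at B3LYP-D3(BJ)/def2-SVP in the gas phase is 3.7 kcal/mol above the complex of the two partners, with C2-C3 at 2.61 Å (bond order 0.21), C2-C6 at 2.25 Å (0.21).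

Where, then, is the top of the climb? In the calculation, the transition state comes at 32% of the stretch of the path in which the bonds change. Judged by how far the bond changes have come, the transition state is early.

How high is that top? The climb to this saddle point comes out as a barrier in electronic energy above the complex of the two partners at B3LYP-D3(BJ)/def2-SVP in the gas phase that comes to 4.1 kcal/mol, and beside it stands a barrier in electronic energy above the complex of the two partners at ωB97M-V/def2-TZVP//B3LYP-D3(BJ)/def2-SVP in the gas phase that comes to 7.7 kcal/mol.

And the shape of the whole path? The path has a single stage.

The next place to look lies beyond the saddle point. There the contacts from C2 to C3 and to C6 are again what to read, with the energy beside them. At 75% of the stretch of the path in which the bonds change the electronic energy at B3LYP-D3(BJ)/def2-SVP in the gas phase is 19.9 kcal/mol below the complex of the two partners, with C2-C3 at 2.05 Å (bond order 0.76), C2-C6 at 1.49 Å (0.98). At 75% of that stretch the path is not yet at its end: the energy there lies 46.3 kcal/mol above the minimum at the product end of the path. The step has a reaction energy of -66.2 kcal/mol in electronic energy between the minima at the two ends of the path at B3LYP-D3(BJ)/def2-SVP in the gas phase.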